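Bonds to make and unmake, read off `C/[N+:5]([CH2-:8])=[CH:7]/C#N.CCO[C:9]#[CH:1]>>CCO[C:9]1=[CH:1][CH2:8][N:5](C)[C@@H:7]1C#N`: C7-C9 forms, C8-C1 forms, and C9-C1 drops from the triple bond of the alkyne to the double bond of the ring. That makes two new bonds, and nothing breaks outright.

The step drawn here, read from left to right, is a 1,3-dipolar cycloaddition of an azomethine ylide to an alkyne.

Now the partners, atom by atom. The ylide is `C/[N+:5]([CH2-:8])=[CH:7]/C#N`. Its backbone is three atoms long: C8, N5, C7. As drawn, N5 has the formal positive charge and a double bond to C7, while C8 has the formal negative charge and a single bond to N5. C8 is a bare methylene end, with two hydrogens and nothing else on it. N5 carries a methyl group, its one substituent outside the backbone. C7 carries one hydrogen and a cyano group, so of the two carbon ends of the ylide, C7 is the one with a substituent.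

The alkyne is `CCO[C:9]#[CH:1]`, ethoxyethyne, and it is terminal. C1 carries one hydrogen. C9 carries the ethoxy group through its oxygen. So the two alkyne carbons differ as well: oxygen on C9, hydrogen on C1.

Note the pairing as drawn. C7, with its cyano group, bonds to C9, with its ethoxy group, and the methylene end C8 bonds to C1, with its hydrogen. The cyano-bearing carbon and the ethoxy-bearing carbon end up as neighbours.

The product is `CCO[C:9]1=[CH:1][CH2:8][N:5](C)[C@@H:7]1C#N`. It is a five-membered ring. Walking round it: C9, C1, C8, N5, C7, and back to C9. The one ring double bond lies between C9 and C1, so the ethoxy group sits on an alkene carbon and C1 keeps its hydrogen. C8 is now a ring methylene between C1 and N5. N5 is a neutral nitrogen with three single bonds, to C8, to C7 and to the methyl group, and the formal charges of the ylide are gone. C7 is a ring carbon bearing its hydrogen and cyano group, bonded to N5 and C9, and drawn with a defined configuration.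

A bond's progress is the share made of its change in Wiberg bond order from end to end of the path; the energies, electronic, in the gas phase, at B3LYP-D3(BJ)/def2-SVP, count from the complex of the two partners. This step's barrier is 8.8 kcal/mol and its reaction energy -72.7 kcal/mol. The saddle point in numbers: C7-C9 2.45 Å (bond order 0.19) and C8-C1 2.42 Å (bond order 0.24). On the mean the two forming bonds have come 22% of their way at the saddle point; the 123 steps of its class computed alike show a median of 21%, eight of ten between 15% and 23%: this step lies at the upper edge of that span. Halved at the median of their reaction energies, -67.2 kcal/mol, these steps show a median of 19% at the saddle points of the more downhill half and of 22% in the other half: in this class the bonds have come less far at the saddle points of the more downhill steps; this step is of the more downhill half. Three classes, computed alike and ordered by their median reaction energies, each with that median and, behind it, the median of how far the bonds have come at its saddle points: this step's own class, 123 steps: -67.2 kcal/mol, 21%; 251 steps of the kind a [2+2] cycloaddition of two ketenes to a 4-alkylidene beta-lactone (the diketene type): -30.8 kcal/mol, 33%; 54 steps of the kind an ester pyrolysis (syn elimination of an acid from a carboxylic or carbonic ester): +9.6 kcal/mol, 53%.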